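Question: for the rearrangement of `[H]/[N:3]=[CH:4]/[O:9][CH2:5][C:8]#[CH:6]` into `C=C=CNC=O`, how high is the barrier, how long are the two forming and breaking bonds at the transition state, and where along the path does that transition state lie?

The forecaster thought at once of a sigmatropic shift running through a single cyclic transition state. The drawn structures give the frame for that thought. Six atoms take part, N3, C4, O9, C5, C8 and C6, and they close a ring of six atoms. N3-C6 forms and O9-C5 breaks. The triple bond C8-C6 drops to a double bond, and the single bond C5-C8 rises to a double bond, so the propargyl end becomes an allene. C4-O9 rises to a double bond, and N3-C4 drops to a single bond, so the product carries a formyl group on nitrogen.

On the barrier, the forecaster reasoned that two influences would pull against each other. It expected the linear alkyne carbon to make ring closure more costly than a vinyl end would. It also expected a strong release of energy, since the product was thought to hold the stronger carbon-oxygen double bond. The forecaster held that this release should bring the barrier down somewhat. The forecaster assumed further that no substituent would support charge separation, and it guessed a barrier that balanced these considerations.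

On the geometry, the forecaster pictured both partial bonds as long. The breaking carbon-oxygen bond was expected to be strongly stretched. The forming nitrogen-carbon bond was expected to be the longer of the two, since the forecaster thought the release of energy would leave it less advanced. The forecaster judged that making and breaking would each stand about midway, and it guessed a central transition state.

Now the calculation, starting with the geometry. The saddle point shows lengths of 1.89 Å for N3-C6 and 1.52 Å for O9-C5 at the transition state. For scale, the calculation gives an O9-C5 distance of 1.43 Å at the reactant end of the path, and it gives an N3-C6 distance of 1.41 Å at the product end of the path. The saddle point has a single imaginary frequency of 470i cm-1, and in that motion N3-C6 makes up 95% of the stretching of the two forming and breaking bonds in the imaginary mode.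

How far has each bond changed? For what comes next, the charges are IAO charges and the bond orders are of Wiberg's kind, in the IAO basis, at B3LYP-D3(BJ)/def2-SVP. The calculation gives a bond order of 0.45 for N3-C6 at the transition state and a bond order of 0.80 for O9-C5. In terms of progress, N3-C6 stands at 42% of its change in bond order, while O9-C5 stands at 13% of its change in bond order. The forecaster's guess that the forming nitrogen-carbon bond would be the less advanced does not hold. On the two as a pair, the two forming and breaking bonds have made 28% of their change in bond order on average. As for the sequence, along the path N3-C6 changes before O9-C5, and the path has a single stage. The rest of the ring can be read in the same way: the calculation gives a bond order of 2.36 for C8-C6 at the transition state and a bond order of 1.12 for C5-C8. On the heteroatom side it gives a bond order of 1.25 for C4-O9 and a bond order of 1.66 for N3-C4. The charge on nitrogen goes from -0.49 e on N3 at the reactant end of the path to -0.38 e on N3 at the transition state.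

The energies remain. By convention, barriers are counted from the minimum at the reactant end of the path; unless something else is named they are given in electronic energy, in the gas phase, at ωB97M-V/def2-TZVP//B3LYP-D3(BJ)/def2-SVP. The calculation gives a 34.0 kcal/mol barrier in electronic energy above the minimum at the reactant end of the path at ωB97M-V/def2-TZVP//B3LYP-D3(BJ)/def2-SVP in the gas phase. For the whole step it gives a reaction energy of -19.0 kcal/mol in electronic energy between the minima at the two ends of the path at ωB97M-V/def2-TZVP//B3LYP-D3(BJ)/def2-SVP in the gas phase.

The verdicts go guess by guess. On the height of the climb, the blind forecast of 29.0 kcal/mol for the barrier in electronic energy above the minimum at the reactant end of the path at ωB97M-V/def2-TZVP//B3LYP-D3(BJ)/def2-SVP in the gas phase came out 5.0 kcal/mol too low. On the nitrogen-carbon distance, the blind forecast of 2.25 Å for N3-C6 at the transition state came out 0.36 Å too long. On the carbon-oxygen distance, the forecast of 1.97 Å for O9-C5 came out 0.45 Å too long. On the place of the saddle point along the path, the blind forecast that the transition state would be central does not hold: the transition state is early.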